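`[RhH:3]<-1(<-[P](C(C)(C)C)(C(C)(C)C)C(C)(C)C)(<-[C-:4]#[O+])(<-[C-]#[O+])<-[CH:1]([C@@]23[C@@H](CCCC2)C(=C)C(=O)OC3)=[CH2:5]1`

My organic partner is a lactone fused to a cyclohexane ring, and its vinyl group, C1-C5, sits side-on on Rh3. C1 is bonded to the quaternary ring-fusion carbon, and C5 is the terminal carbon. A second alkene, the methylene beside the lactone carbonyl, stays off the metal. Here is the step.

`[RhH:3]<-1(<-[P](C(C)(C)C)(C(C)(C)C)C(C)(C)C)(<-[C-:4]#[O+])(<-[C-]#[O+])<-[CH:1]([C@@]23[C@@H](CCCC2)C(=C)C(=O)OC3)=[CH2:5]1>>[Rh:3]([C@H:1]([CH3:5])[C@]12CCCC[C@H]1C(=C)C(=O)OC2)(<-[C-:4]#[O+])(<-[C-]#[O+])<-[P](C(C)(C)C)(C(C)(C)C)C(C)(C)C`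

An arrow in the drawing marks a ligand atom that lends electrons to the metal, and neighbouring carbons with arrows are held side-on as one unit. In the starting complex Rh3 holds tri-tert-butylphosphine and two carbon monoxide ligands. H3 sits on Rh3 as well. In kind, the step is an insertion of an alkene into a rhodium-hydrogen bond that gives the branched alkyl. By the drawing, C5-H3 forms, and Rh3-H3 and Rh3-C5 break. The energies and structures rest on the neural network potential OrbMol v2. One arrangement of the ligands was computed. At the start the alkene lies across the line from Rh3 to H3, so its turn is part of the climb.

The forecaster worked blind, with the structures, the kind of step and a remark on the starting form, and no number. It saw a congested hydride in which the huge phosphine pressed against the quaternary ring carbon on C1, and it judged that both carbonyls kept the alkene hold weak and the hydride mobile. It reasoned that the alkene had to turn into line with the metal-hydrogen bond first, at a real cost. It then pictured H3 moving to C5 while the metal stayed on C1, which put the metal on the more hindered carbon and penalised the saddle point, though hydride shifts of this kind came easily, and it settled on a middling barrier. For the end it traded a metal-hydrogen bond and an alkene hold for a carbon-hydrogen bond and a weak metal-carbon bond, offset in part by relief at a lower coordination number, and it called the step roughly thermoneutral to slightly uphill. At the transition state it kept the hydrogen mostly on the metal, with the metal-hydrogen bond mildly stretched and the forming bond still long.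

OrbMol v2 was fitted to ωB97M-V/def2-TZVPD; a small network taught at that level on like steps corrected its electronic energies. Now I turn to the energies. The zero is the first minimum, in gas-phase electronic energy. I find a saddle point 15.4 kcal/mol above the start. The barrier is that of a single initial conformer. On the barrier the forecaster said 14.0 kcal/mol, which is 1.4 kcal/mol too low. The step ends 1.3 kcal/mol above its start. That leaves 14.1 kcal/mol for the reverse step. For the end minus the start the forecast came to 3.0 kcal/mol, 1.7 kcal/mol too high.

I follow H3 first. At the start Rh3-H3 is 1.56 Å, at the saddle point 1.62 Å. For Rh3-H3 at the transition state the guess came to 1.64 Å, 0.02 Å too long. At the transition state C5-H3 is 1.61 Å, at the end 1.10 Å. For C5-H3 at the transition state the forecast came to 1.72 Å, 0.11 Å too long. Next come the alkene carbons. C1-C5 is 1.40 Å at the start, 1.42 Å at the transition state and 1.53 Å at the end. Rh3-C5 is 2.26 Å at the saddle, and at the transition state Rh3-C1 stands at 2.18 Å. C4 is the labelled carbonyl carbon on Rh3. Rh3-C4 is 1.95 Å at the start and 1.91 Å in the transition structure. The angles finish my picture. At the saddle point the angle C1-Rh3-H3 comes to 79°, and the angle Rh3-H3-C5 is 89° at the saddle. I end on the energy scale. Zero-point energy is not part of the electronic energies, while a hydrogen moves in this step.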